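The forecaster had the drawn structures, the list of bonds that change, the method and the medium, and no number from the calculation. The reactants are acetic acid, `C[C:9](=O)[OH:8]`, and formamide, `N[CH:4]=[O:1]`. The product is one molecule, `C[C:9](=O)[O:1][C@@H:4](N)[OH:8]`. Reading these side by side, the acetyl carbon C9 gives up its hydroxyl oxygen O8 and takes the amide oxygen O1 in exchange. C9-O8 breaks and C9-O1 forms. O8 keeps its hydrogen, and O8-C4 forms at the amide carbon. C4-O1 drops to a single bond. The four reacting atoms C9, O1, C4 and O8 make a ring of four at the saddle point.

The forecaster reasoned that a four-membered ring would give poor overlap at both carbons. It reasoned that no proton moves, so that nothing would relieve the charge separation building up around O1. The forecaster argued that C9 would have to accept a new oxygen while still holding its own carbonyl oxygen. It thought that the nitrogen's donation into C4 would be given up as C4 becomes saturated, and that this loss should add to the cost. To the forecaster the methyl group on C9 should make attack there slightly harder. From all this the forecaster expected a costly step. The forecaster judged that the product should lie somewhat above the reactants, so it expected a transition state looking like the product. The forecaster pictured the new bond from C9 to O1 as already fairly short there, and it expected the old bond from C9 to O8 to be stretched beyond its normal length.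

Now the geometry. The calculation gives O8-C4 at 1.87 Å and C9-O1 at 1.68 Å and C9-O8 at 1.80 Å at the transition state. Within the ring, C9-O1 at the transition state, 1.68 Å, is shorter than C9-O8, 1.80 Å. Before the bond orders, a word on what they are: the bond orders are of Wiberg's kind, in the IAO basis and the charges are IAO charges, at B3LYP-D3(BJ)/def2-SVP on the data set's geometries. The calculation gives a C9-O1 bond order of 0.54 at the transition state and a C9-O8 bond order of 0.46, and for the bond at the amide carbon an O8-C4 bond order of 0.42. The old carbonyl of the amide shows a C4-O1 bond order of 1.18. On how far each has come: O8-C4 has made 40% of its change in bond order, C9-O1 has made 47% of its change in bond order, and C9-O8 has made 58% of its change in bond order. As an overall figure, on average the three forming and breaking bonds stand at 49% of their change in bond order. The calculation also gives a synchronicity of 0.90 at the transition state.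

The next question is how high the saddle point lies. On the convention: what follows is electronic energy at B3LYP-D3/TZVP in the gas phase wherever nothing else is named, with each barrier counted from the separate reactants, each as the data set optimised it on its own. The energies are the RGD1 data set's own, at B3LYP-D3/TZVP; the set assigned the saddle point to this reaction with a trained classifier and reports no path followed from it at a DFT level; bond orders and charges are ours, at B3LYP-D3(BJ)/def2-SVP on the data set's geometries. The calculation gives a barrier of 42.2 kcal/mol in electronic energy at B3LYP-D3/TZVP in the gas phase (above the separate reactants, each as the data set optimised it on its own). For the two sides it gives a reaction energy of -0.4 kcal/mol in electronic energy at B3LYP-D3/TZVP in the gas phase (between the molecules of the two sides, each as the data set optimised it on its own). For the way back it gives a reverse barrier of 42.6 kcal/mol in electronic energy at B3LYP-D3/TZVP in the gas phase (above the product as the data set optimised it on its own).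

The verdicts come guess by guess. On the height: the blind forecast of 44.0 kcal/mol for the barrier in electronic energy at B3LYP-D3/TZVP in the gas phase (above the separate reactants, each as the data set optimised it on its own) came out 1.8 kcal/mol too high, which counts as a hit. On the new bond at the acetyl carbon: the blind forecast of 1.80 Å for C9-O1 at the transition state came out 0.12 Å too long, which counts as a hit. On the bond that the acetyl carbon gives up: the forecast of 1.95 Å for C9-O8 came out 0.15 Å too long, which counts as a hit. On the look of the saddle point: the blind forecast that the transition state would be late does not hold: the transition state is central.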